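`CC1=N[C@@]1(/N=N/c1ccc(Br)cc1)[C:1](C)=[O:4].[IrH+:7]<-1<-2<-3<-4<-5([N:6](CC[NH2:3]5)S(=O)(C)=O)<-[c]5([c]1(C)[c]2(C)[c]4([c-]35C)C)C`

We begin with the organic partner, a ketone: C1 carries a methyl group and a double bond to O4, and it is bonded to a ring carbon of an azirine, a three-membered ring of two carbons and one nitrogen. That same ring carbon also bears an azo group leading to a bromophenyl ring, and the other ring carbon bears a methyl group. Here is the whole step, with the ketone beside an iridium hydride: `CC1=N[C@@]1(/N=N/c1ccc(Br)cc1)[C:1](C)=[O:4].[IrH+:7]<-1<-2<-3<-4<-5([N:6](CC[NH2:3]5)S(=O)(C)=O)<-[c]5([c]1(C)[c]2(C)[c]4([c-]35C)C)C>>CC1=N[C@@]1(/N=N/c1ccc(Br)cc1)[C@@H:1](C)[OH:4].[Ir+:7]<-1<-2<-3<-45(<-[c]6([c-]1(C)[c]2(C)[c]3(C)[c]64C)C)[NH:3]CC[N:6]5S(=O)(C)=O`.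

In kind, the step is a transfer of two hydrogens, one from iridium and one from nitrogen, to a carbonyl group. By the drawing, C1-H7 and O4-H3 form, and Ir7-H7 and N3-H3 break. The energies and coordinates stem from OrbMol v2 (a neural network potential).

Now we turn to the metal. The ligands of Ir7 at the start include pentamethylcyclopentadienyl and a mesylated ethylenediamine. An arrow in the drawing shows a ligand atom that lends electrons to the metal, and neighbouring carbons with arrows are held side-on as one unit. On our board H7 sits directly on Ir7, and H3 sits on N3, one of the two hydrogens that nitrogen holds. N3 and N6 lie at the ends of a chain of two carbons, and with Ir7 they close a five-membered ring; N6 also carries the sulfonyl group. The charges drawn on the metal and on its ring cancel, and the complex is neutral. At the start and at the end the two molecules form one complex.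

The drawing leaves us some questions. Where does the hydride stand when the system crosses the saddle point? Does H3 leave N3 in step with it? How much energy does the passage cost, and does the step end downhill?

We start with the bonds that break. Ir7-H7 goes from 1.60 Å before the step to 1.88 Å in the transition state. N3-H3 goes from 1.02 Å before the step to 1.11 Å at the saddle. The hydride still bridges metal and carbon at the saddle point, nearer to carbon, while the proton is on the move. At the saddle point C1-H7 is 1.27 Å, after the step 1.09 Å. The saddle-point length of O4-H3 is left out, as the method fixes it less well. After the step O4-H3 stands at 0.98 Å.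

Next we follow the carbonyl group. At the transition state O4-C1 reads 1.31 Å; it is 1.22 Å before the step and 1.42 Å after the step. We then look at the five-membered ring. Before the step Ir7-N3 is 2.15 Å, at the saddle point 2.10 Å, after the step 1.99 Å; Ir7-N6 is 2.09 Å in the transition structure, against 2.15 Å before the step and 2.00 Å after the step. We also check the paths of both hydrogens. The angle Ir7-H7-C1 measures 148° in the transition structure, and at the saddle point the angle N3-H3-O4 comes to 159°.

After the step, C1 carries the former H7 and a hydroxyl group, and N3 keeps one hydrogen.

We now write the energies on the board. OrbMol v2 was fitted to ωB97M-V/def2-TZVPD, and a small network trained at that level on similar steps corrected its electronic energies. Electronic energies hold no zero-point energy, while a hydrogen moves in this step. Numbers mean gas-phase electronic energy, counted from the starting form. The step demands a climb of 18.2 kcal/mol to the saddle point. A single arrangement and conformer of the partners was followed, and a lower one may exist. The step ends 2.0 kcal/mol below its start, which leaves a return barrier of 20.2 kcal/mol.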